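Which bonds have to be made and broken in `O=C(/[CH:4]=[CH:6]/c1csc2c1cccc2)c1ccc(OCC)cc1.C1[CH:7]=[CH:9][CH:2]=[CH:8]1>>[C@H:6]1(c2csc3ccccc32)[C@@H:8]2C[C@H:7]([C@@H:4]1C(=O)c1ccc(OCC)cc1)[CH:9]=[CH:2]2`? C6-C8 and C4-C7 form, and they join the substrate to the cyclopentadiene. In the drawn product, C4-C6 turns into a single bond, C8-C2 and C9-C7 drop to single bonds, and C2-C9 becomes a double bond. Every pair of atoms bonded in the reactants stays bonded in the product.

The reaction is a Diels-Alder reaction.

What sits on the reacting atoms? C4 carries the carbonyl group, and the carbonyl carbon bears a benzene ring with an ethoxy group opposite it. C6 carries a fused ring system containing sulfur, attached through a carbon of the sulfur ring. C8 and C7 are both bonded to the methylene carbon of the cyclopentadiene, and the two carbons are alike as drawn. The alkene carbons C4 and C6 carry different groups. OrbMol v2 (a neural network potential) yielded both geometries and energies. The potential approximates ωB97M-V with def2-TZVPD. Energies and geometries both include a correction from a small network taught on like steps at the potential's target DFT level.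

Do the two new bonds have one length at the saddle point, or is one of them shorter? C6-C8 at the transition state, 2.19 Å, and C4-C7, 2.20 Å, are about the same. For comparison, the new bonds measure C6-C8 at 1.56 Å at the path's end and C4-C7 at 1.55 Å at the product end.

How far have the bonds changed at the saddle point? Here charges and Wiberg bond orders were taken from GFN2-xTB. The two new bonds carry C6-C8 with a bond order of 0.32 at the saddle point and C4-C7 with a bond order of 0.32. Between the alkene carbons the computation finds C4-C6 with a bond order of 1.42. Within the cyclopentadiene ring it has C8-C2 with a bond order of 1.45, C2-C9 with a bond order of 1.40 and C9-C7 with a bond order of 1.46.

Which partner gives electrons to the other? The cyclopentadiene has given up electron density at the saddle point, and the substrate has taken up electron density at the transition state.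

How large is the barrier, and where does the step finish? For these energies, counting starts at the complex of both partners, in gas-phase electronic energy. The calculation shows a barrier that comes to 21.0 kcal/mol. For the step as a whole, it has a -24.8 kcal/mol reaction energy from start to end of the path. The barrier counts from a single conformer and arrangement of the partners, and a lower one is not ruled out. The carbonyl group on the alkene lies away from the diene (exo), and the other approach is not told here.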